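In `C/[N:2]=[N+:1](\C)[N-:4]C.C1[CH:9]=[CH:8]1>>C[N:2]1[N:1](C)[N:4](C)[C@H:8]2C[C@@H:9]12`, two new bonds have to be made: N2-C9 forms and N4-C8 forms. N2-N1 drops to a single bond, and C9-C8 drops to a single bond. As drawn, from left to right, this step is a 1,3-dipolar cycloaddition of an azimine to an alkene.

The molecule on the left is an open chain of three nitrogens, with N1 in the middle and N2 and N4 at the ends. Each of the three nitrogens carries one methyl group. As drawn, a double bond joins N2 to N1 and a single bond joins N1 to N4. N1 bears the formal positive charge and N4 the formal negative charge, while N2 has no formal charge. The two opposite charges stand on neighbouring atoms, so the chain is neutral overall.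

The other molecule is cyclopropene, a ring of three carbons. C8 and C9 are joined by the double bond, and a methylene carbon is bonded to both of them. Each of C8 and C9 carries one hydrogen, and the ring has no substituent.

The two ends of the nitrogen chain are the atoms that bond to the two alkene carbons: N2 goes to C9 and N4 goes to C8. The product has a new ring of five atoms, N2, N1, N4, C8 and C9, fused to the three-membered carbon ring along C8-C9. The formal charges are gone, each nitrogen now has three single bonds, and C8 and C9 each keep their hydrogen.

Geometries from B3LYP-D3(BJ)/def2-SVP; on them electronic energies in the gas phase, barriers from the separated molecules. Between B3LYP-D3(BJ)/def2-SVP and ωB97M-V/def2-TZVP this step's barrier moves by +4.8 kcal/mol: from 8.3 kcal/mol to 13.1 kcal/mol. That move has a median of +7.6 kcal/mol in its class (154 steps computed alike) and runs from +5.4 kcal/mol to +9.5 kcal/mol in eight of ten: this step lies under the lower end of that span. The barrier at B3LYP-D3(BJ)/def2-SVP with the class's median added came within 2.2 kcal/mol of the barrier at ωB97M-V/def2-TZVP in eight of ten or more of these steps: allow for as much on a next step of the class. Held against this step: the sum, 15.9 kcal/mol, lies 2.8 kcal/mol from the barrier at ωB97M-V/def2-TZVP, 13.1 kcal/mol: outside the allowance.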